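`[CH:2]#[N+:6][NH-:7].Fc1ccccc1C[C:8]#[CH:5]`

Ring to watch: five atoms, C2, N6 and N7 from one molecule, C8 and C5 from the other, in `[CH:2]#[N+:6][NH-:7].Fc1ccccc1C[C:8]#[CH:5]>>Fc1ccccc1C[c:8]1[cH:2][n:6][nH:7][cH:5]1`. The smaller molecule is a chain of three atoms with formal charges on both nitrogens. C2 carries one hydrogen and is triple-bonded to N6, N6 is formally positive, and N7, singly bonded to N6, is formally negative and carries one hydrogen. The other molecule has a carbon-carbon triple bond, C8-C5, at the end of its chain. C5 is the terminal carbon and carries one hydrogen. C8 carries a methylene group, and that methylene is attached to a benzene ring with a fluorine on the neighbouring ring carbon. Two bonds form and none breaks: C2-C8 joins the carbon end of the chain to the substituted carbon, and N7-C5 joins the nitrogen end to the terminal carbon. The triple bond C2-N6 drops to a double bond, and the triple bond C8-C5 drops to a double bond. The new ring carries no formal charges, C8 bears the methylene group, and N6 bears no hydrogen. This reaction's class has a card (the numbers of one class's reactions, counted together), which rests on 31 reactions of our own computing; each is, as drawn, a 1,3-dipolar cycloaddition of a nitrile imine to an alkyne; all of them pair a nitrile imine with a terminal alkyne; of each the card counts the path that bonds the substituted carbon of the alkyne to the carbon end of the dipole. The level is ωB97M-V/def2-TZVP//B3LYP-D3(BJ)/def2-SVP in the gas phase, the energies are electronic, and a barrier counts from the complex of the two partners. The barriers on the card centre on a median of 12.0 kcal/mol and, for eight of ten, stay between 9.3 kcal/mol and 14.0 kcal/mol. As an estimate for a member left out, the median of the others has a mean absolute error of 1.7 kcal/mol; for 65% of the members it lies within two kcal/mol. Estimated from the other members alone, this reaction's barrier is 11.9 kcal/mol. The barrier that the calculation finds for this reaction is 12.9 kcal/mol. Held against the range that eight in ten of the card's barriers fill, this barrier lies inside it. At 1.0 kcal/mol too low, the estimate's miss is smaller than the card's mean error of 1.7 kcal/mol. At the saddle point, for C2-C8 eight of ten of the card's reactions have 2.32 Å to 2.47 Å, the card estimates 2.38 Å, and the calculation gives 2.32 Å; for N7-C5 eight of ten of the card's reactions have 2.27 Å to 2.48 Å, the card estimates 2.39 Å, and the calculation gives 2.38 Å.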